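Bonds to make and break, labels as in `FC(F)[C:2]#[N+:1][S-:5].C[C:4](C)=[CH:7]C=O>>C[C:4]1(C)[C:2](C(F)F)=[N:1][S:5][C@H:7]1C=O`: C2-C4 forms, S5-C7 forms, C2-N1 goes from triple as drawn to double, and C4-C7 drops to a single bond. Two bonds form and no bond is lost outright. On the left stands the nitrile sulfide `FC(F)[C:2]#[N+:1][S-:5]`, with the sequence C2, N1, S5, a positive formal charge on N1 and a negative formal charge on S5. C2 carries the difluoromethyl group. Its partner is the enal `C[C:4](C)=[CH:7]C=O`, whose carbon-carbon double bond lies between C4 and C7. C4 carries two methyl groups, and C7 carries one hydrogen and the aldehyde group. The carbon-oxygen double bond of that aldehyde group stands unchanged on both sides of the arrow, as do the two carbon-fluorine bonds.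

Now the pairing of the ends. The nitrile sulfide ends in C2 and S5, and the double bond of the enal ends in C4 and C7. As drawn, C2 joins the carbon with the two methyl groups, and S5 joins the carbon with the aldehyde group. Walking round `C[C:4]1(C)[C:2](C(F)F)=[N:1][S:5][C@H:7]1C=O` gives C4, C2, N1, S5, C7 and then C4 again, a five-membered ring. Three of its atoms come from the nitrile sulfide and two from the enal. Both formal charges are gone in the product: N1 has a double bond to C2 and a single bond to S5, and S5 has two single bonds, to N1 and C7. C4 now holds four carbons: two methyl carbons, C2 and C7. C7 is the one stereocentre drawn, with its hydrogen, the aldehyde group, S5 and C4 around it. Both new bonds belong to the same step, and in the transition state of this step the aldehyde carbonyl group is s-cis to the reacting C4-C7 double bond. How high is that saddle point?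

No structure was relaxed in a solvent: each number there rests on single points at the gas-phase geometries and is set against the gas phase; energies are electronic, at B3LYP-D3(BJ)/def2-SVP, the barrier counted from the complex of the two partners; 0.5 kcal/mol or less counts as about the same. The calculation gives this step a barrier of 13.5 kcal/mol in the gas phase. For acetonitrile, the conductor-like model lowers the barrier by 1.5 kcal/mol; SMD lowers it by 1.0 kcal/mol. For toluene, the conductor-like model lowers the barrier by 0.8 kcal/mol; SMD raises it by 0.1 kcal/mol: the second counts as about the same as in the gas phase. Of the two solvents in the conductor-like model, acetonitrile gives the lower barrier, by 0.7 kcal/mol. By charge is meant the IAO charge. The labelled atoms are C2, N1 and S5 of the nitrile sulfide and C4 and C7 of the enal as drawn, where C2-C4 and S5-C7 form, C2-N1 goes from triple to double and C4-C7 drops to a single bond. At the transition state the labelled atoms bear about as much charge, signs aside, as at the reactant end of the path. Of every 100 steps computed alike whose labelled atoms bear about as much charge, signs aside, at the transition state, acetonitrile in the conductor-like model lowers the barrier in 51, leaves it about the same in 33 and raises it in 16: this step is one of the 51 with the lower barrier; in SMD acetonitrile lowers this step's barrier.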